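`c1ccc([N-:9][N+:7]#[CH:5])cc1.S=[C:3]=[N:4]c1ccccc1`

Two bonds form here, C5-N4 and N9-C3, and no bond breaks outright in the reaction we put on the board: `c1ccc([N-:9][N+:7]#[CH:5])cc1.S=[C:3]=[N:4]c1ccccc1>>S=[c:3]1[n:9](-c2ccccc2)[n:7][cH:5][n:4]1-c1ccccc1`. On the left, N9 carries a phenyl ring and a formal negative charge, N7 carries a formal positive charge, and C5 carries a hydrogen. N7 stands between N9 and C5, and C5-N7 is drawn triple. In the other molecule, C3 stands between sulfur and N4, N4 carries a phenyl ring, and N4-C3 is drawn double. On the right, C3, N9, N7, C5 and N4 make up a ring of five atoms, with sulfur on C3 and a phenyl ring on each of N9 and N4.

The step drawn here, read from left to right, is a 1,3-dipolar cycloaddition of a nitrile imine to an isothiocyanate. This way round at the carbon-nitrogen double bond is one of several ways in which these two partners could add: at either double bond of the isothiocyanate group, and either way round at each; calculation alone does not settle which way such partners take in an experiment.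

We look at one saddle point, the one for the addition as drawn, and at it the reacting atoms form a ring of five atoms. This saddle point and the minima on both sides are optimised at B3LYP-D3(BJ)/def2-SVP, and every other level is a single point on those structures. How high is the barrier at the level of the optimisation? What do the other levels give for it, and what for the reaction energy? How far does each barrier lie from the one we begin with?

One convention for the board: barriers are counted from the separated molecules; unless something else is named they are given in electronic energy, in the gas phase, at B3LYP-D3(BJ)/def2-SVP. The level of the optimisation gives a barrier above the separated molecules, in electronic energy at B3LYP-D3(BJ)/def2-SVP in the gas phase that comes to 11.6 kcal/mol. Now the single points, and we take the three that share a functional, one basis set after another. The calculation puts a barrier above the separated molecules, in electronic energy at M06-2X/6-31G(d)//B3LYP-D3(BJ)/def2-SVP in the gas phase that comes to 14.6 kcal/mol on the board. Then comes a barrier above the separated molecules, in electronic energy at M06-2X/6-311+G(d,p)//B3LYP-D3(BJ)/def2-SVP in the gas phase that comes to 15.8 kcal/mol. The third of the three brings a barrier above the separated molecules, in electronic energy at M06-2X/def2-TZVP//B3LYP-D3(BJ)/def2-SVP in the gas phase that comes to 18.6 kcal/mol. The remaining single point brings a barrier above the separated molecules, in electronic energy at PBE0-D3(BJ)/def2-TZVP//B3LYP-D3(BJ)/def2-SVP in the gas phase that comes to 14.5 kcal/mol.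

What about the two ends of the path? The level of the optimisation yields a reaction energy between the separate, relaxed molecules of the two sides, in electronic energy at B3LYP-D3(BJ)/def2-SVP in the gas phase that comes to -70.0 kcal/mol. For the single points, in the order we have been using, we write down a reaction energy between the separate, relaxed molecules of the two sides, in electronic energy at M06-2X/6-31G(d)//B3LYP-D3(BJ)/def2-SVP in the gas phase that comes to -78.9 kcal/mol. Next to it stands a reaction energy between the separate, relaxed molecules of the two sides, in electronic energy at M06-2X/6-311+G(d,p)//B3LYP-D3(BJ)/def2-SVP in the gas phase that comes to -74.9 kcal/mol. Then comes a reaction energy between the separate, relaxed molecules of the two sides, in electronic energy at M06-2X/def2-TZVP//B3LYP-D3(BJ)/def2-SVP in the gas phase that comes to -71.7 kcal/mol. The list closes with a reaction energy between the separate, relaxed molecules of the two sides, in electronic energy at PBE0-D3(BJ)/def2-TZVP//B3LYP-D3(BJ)/def2-SVP in the gas phase that comes to -74.2 kcal/mol.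

Now we set each barrier against the level of the optimisation. With B3LYP-D3(BJ)/def2-SVP as the reference, M06-2X/6-31G(d)//B3LYP-D3(BJ)/def2-SVP gives a barrier, counted from the separated molecules, that is 3.0 kcal/mol higher, in electronic energy in the gas phase. In the same way, with B3LYP-D3(BJ)/def2-SVP as the reference, M06-2X/6-311+G(d,p)//B3LYP-D3(BJ)/def2-SVP gives a barrier, counted from the separated molecules, that is 4.2 kcal/mol higher, in electronic energy in the gas phase. For the third of the three, with B3LYP-D3(BJ)/def2-SVP as the reference, M06-2X/def2-TZVP//B3LYP-D3(BJ)/def2-SVP gives a barrier, counted from the separated molecules, that is 7.0 kcal/mol higher, in electronic energy in the gas phase. And for the remaining single point, with B3LYP-D3(BJ)/def2-SVP as the reference, PBE0-D3(BJ)/def2-TZVP//B3LYP-D3(BJ)/def2-SVP gives a barrier, counted from the separated molecules, that is 2.9 kcal/mol higher, in electronic energy in the gas phase.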